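A: Look at the ring as drawn, `O=[S@@:7]1[CH2:2][C:1](c2cccc(F)c2)=[CH:8][CH2:4][O:3]1`. S7 carries O3 and the methylene C2. O3 is joined to the methylene C4, C4 to C8, and C8 by a double bond to C1. C1 bears the 3-fluorophenyl group and links back to C2, so the ring has six atoms.

B: And the other member?

A: `O=[S@@:7]1[CH2:2][CH:1]=[CH:8][CH2:4][O:3]1`, the hydrogen member, has the same ring with a hydrogen on C1.

B: What happens to these rings?

A: As drawn, `O=[S@@:7]1[CH2:2][C:1](c2cccc(F)c2)=[CH:8][CH2:4][O:3]1>>O=[S:7]=[O:3].Fc1cccc([C:1](=[CH2:2])[CH:8]=[CH2:4])c1`. C2-S7 and C4-O3 break, and sulfur dioxide leaves. C2-C1 and C8-C4 each rise to a double bond, O3-S7 rises to a double bond, and C1-C8 drops to a single bond.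

B: Where does the group sit relative to all that?

A: On C1, which keeps its three neighbours and stands next to C2, the atom that loses S7.

B: What could one expect from the structures alone?

A: The forecaster pictured C2, C1 and C8 taking on allyl-like delocalised character on the way to the diene. A hydrogen on C1 would contribute nothing to that. An aryl ring on C1 should conjugate with the spreading pi system and should stabilise the transition state relative to the reactant. In the reactant the ring should overlap only one isolated double bond. The forecaster judged that the meta fluorine would change little. The forecaster expected the 3-fluorophenyl member to have the lower barrier, and it guessed a size for the gap. Unless something else is named, an energy here is an electronic energy at ωB97M-V/def2-TZVP on geometries from B3LYP-D3(BJ)/def2-SVP in the gas phase, and a barrier is counted from the reactant at its lowest located minimum. The blind forecast that the 3-fluorophenyl member would have the lower barrier holds: the barrier in electronic energy above the reactant at its lowest located minimum at ωB97M-V/def2-TZVP//B3LYP-D3(BJ)/def2-SVP in the gas phase for the 3-fluorophenyl member, 23.3 kcal/mol, is lower than that for the hydrogen member, 26.0 kcal/mol.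

B: And the gap?

A: The blind forecast of 2.5 kcal/mol for the gap by which the 3-fluorophenyl member would lie below the other, both barriers taken in electronic energy above the reactant at its lowest located minimum at ωB97M-V/def2-TZVP//B3LYP-D3(BJ)/def2-SVP in the gas phase, came out 0.2 kcal/mol too small, which counts as a hit.

B: Put the two barriers side by side once more.

A: From one member to the other, the barrier in electronic energy above the reactant at its lowest located minimum at ωB97M-V/def2-TZVP//B3LYP-D3(BJ)/def2-SVP in the gas phase of the 3-fluorophenyl member lies 2.7 kcal/mol below that of the hydrogen member.

B: Now the transition states. Take the breaking bond that ends next to the group.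

A: In the optimised structures, C2-S7 at the transition state of the 3-fluorophenyl member, 2.21 Å, is shorter than that bond at the transition state of the hydrogen member, 2.30 Å.

B: And the other breaking bond?

A: In the calculation, C4-O3 at the transition state of the 3-fluorophenyl member, 2.01 Å, is longer than that bond at the transition state of the hydrogen member, 1.95 Å.

B: What about the charges on the reacting atoms?

A: By bond order is meant the Wiberg bond order in the IAO basis, by charge the IAO charge, at B3LYP-D3(BJ)/def2-SVP. The two members are about the same in the charge on C2, the charge on C4, the charge on O3 and the charge on S7, all at the transition state. Along the path, the transition state is central in both members.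

B: Where does the step end?

A: At the product end, the reaction energy in electronic energy between the separate, relaxed molecules of the two sides at ωB97M-V/def2-TZVP//B3LYP-D3(BJ)/def2-SVP in the gas phase for the hydrogen member, 8.8 kcal/mol, is lower than that for the 3-fluorophenyl member, 9.9 kcal/mol.

B: Does the C2-S7 distance at the transition state go along with the barrier here?

A: In this pair the lower barrier in electronic energy above the reactant at its lowest located minimum at ωB97M-V/def2-TZVP//B3LYP-D3(BJ)/def2-SVP in the gas phase goes with the shorter C2-S7 distance at the transition state.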